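The ring of atoms in which the bonds change has six members at the saddle point, where they lie in a boat, and those six atoms carry their labels in the reaction as drawn: `CS[C:4]([O:3][CH2:5][C:8](C=O)=[CH2:1])=[S:7]>>CS[C:4](=[O:3])[S:7][CH2:1][C:8](C=O)=[CH2:5]`. As drawn, from left to right, this step is a concerted [3,3] rearrangement of an O-allylic thiono compound to the S-allylic thiolo compound.

The reactant, `[CH2:1]=[C:8](C=O)[CH2:5][O:3][C:4](=[S:7])SC`, is an open chain built around C4. This carbon has three neighbours: O3 by a single bond, S7 by a double bond, and the sulfur of a methylthio group by a single bond. From O3 the chain runs to C5, a methylene carbon, and from C5 to C8. C8 is an alkene carbon that bears a formyl group and is joined by a double bond to C1, a methylene end. Two groups therefore stand beside the reacting atoms as drawn: the methylthio group on C4, the carbon between O3 and S7, and the formyl group on C8, the central carbon of the three-carbon unit.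

The product, `[CH2:5]=[C:8](C=O)[CH2:1][S:7][C:4](=[O:3])SC`, holds the same atoms in a new arrangement. C4 still carries the methylthio group, but it is now doubly bonded to O3 and singly bonded to S7. S7 is joined to C1, which has become a methylene carbon within the chain. C1 is joined to C8 by a single bond, and C8, still bearing the formyl group, is doubly bonded to C5, which is now the methylene end.

Between the labelled atoms, one bond forms and one breaks: S7-C1 forms and O3-C5 breaks. In the part of the ring that comes from C4, the C4-O3 bond rises to a double bond and the S7-C4 bond drops to a single bond. Along the carbon chain, the C5-C8 bond rises to a double bond and the C8-C1 bond drops to a single bond. The three-carbon unit thus changes its point of attachment, from C5 on oxygen to C1 on sulfur. As drawn, no hydrogen moves between atoms, and neither species bears a formal charge.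

How far have S7-C1 and O3-C5 come at the saddle point, and where does this step stand among its like?

At B3LYP-D3(BJ)/def2-SVP in the gas phase: electronic energies, counted from the minimum at the reactant end of the path; a bond's progress is the share made of its change in Wiberg bond order between the path's two ends. 21.1 kcal/mol is the barrier, -11.7 kcal/mol the reaction energy. The saddle point has S7-C1 at 2.33 Å (bond order 0.49) and O3-C5 at 1.79 Å (bond order 0.50). There the two forming and breaking bonds have come 47% of their way on the mean; in its class, 205 steps computed alike, the median is 42% and eight of ten lie between 40% and 44%: this step lies over the upper end of that span. Cut in two at their median reaction energy, -11.7 kcal/mol, these steps part so: the more downhill half has its saddle points at a median of 41%, the other half at 43%: 2 points apart, the more downhill half the less far along, but step by step the tie is weak (a correlation of +0.47 between reaction energy and progress; under +0.50): in this class the two halves do not part clearly; this step is of the more downhill half. Beside two other classes computed alike, from the most downhill on, each with its median reaction energy and the median of how far the bonds have come at its saddle points: a transfer of two hydrogens from a dihydroarene to an alkene, drawn as one step, 33 steps: -39.0 kcal/mol, 40%; this step's class, 205 steps: -11.7 kcal/mol, 42%; a [1,7]-sigmatropic hydrogen shift, 381 steps: -0.7 kcal/mol, 50%. Of every 100 steps of this step's class 0 have the bond in S7-C1's place further along at the saddle point, 77 the one in O3-C5's place, and in 23 the two are level or no call can be made; for this step no call can be made. Eight of ten or more of the steps of this step's class keep within 2 points of its median; allow for as much on a next step of the class.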